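`[CoH:4]<-1(<-[P:2](c2ccccc2)(c2ccccc2)c2ccccc2)(<-[CH2:1]=[CH:3]1[C@](O)(C[C@@H](O)/C=C(\C)[C@H](CC=C(C)C)O)C)(<-[C-]#[O+])<-[C-]#[O+]`

The spectator ligands on Co4 and the side chain stay the same on both sides of this step, and the chain keeps every stereocentre, the geometry of its internal alkene and its prenyl end. The step is drawn here: `[CoH:4]<-1(<-[P:2](c2ccccc2)(c2ccccc2)c2ccccc2)(<-[CH2:1]=[CH:3]1[C@](O)(C[C@@H](O)/C=C(\C)[C@H](CC=C(C)C)O)C)(<-[C-]#[O+])<-[C-]#[O+]>>[Co:4](<-[C-]#[O+])(<-[C-]#[O+])(<-[P:2](c1ccccc1)(c1ccccc1)c1ccccc1)[CH2:1][CH2:3][C@](C)(O)C[C@@H](O)/C=C(/[C@@H](O)CC=C(C)C)C`. What happens here is an insertion of an alkene into a cobalt-hydrogen bond that gives the linear alkyl. In the starting complex Co4 holds triphenylphosphine and two carbon monoxide ligands. C1 and C3 make up the terminal alkene, and C3 carries the tertiary carbon with its methyl and hydroxyl groups. The alkene starts lined up with the bond from Co4 to H4. OrbMol v2 (a neural network potential) supplied geometries and energies; OrbMol v2 was fitted to ωB97M-V/def2-TZVPD, and a small network taught at this level on like steps corrected geometries and energies alike. C3-H4 forms, and Co4-H4 and Co4-C3 pass into an agostic contact. At the start P2 stands beside H4 on Co4, and at the end it still stands beside H4. At the end H4 and C3 are held by Co4 in an agostic contact that is not drawn.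

The forecaster was given the drawing, the kind of step, the method and a note on the starting form, but no number. The forecaster began from a metal with a full electron count and judged that the arrangement already in place called for little reorganisation, with H4 sliding from Co4 to C3 while C1 stayed on the metal and tightened into a sigma bond. It reasoned that cobalt-hydrogen bonds were fairly weak and that the carbon monoxide ligands loosened this one further by pulling electron density from the metal. It judged that the phosphine strengthened the hold on the hydride a little and crowded the path, yet it still expected a low barrier. For the saddle point it expected an early to middling, kite-shaped arrangement in which H4 kept bonding to Co4 as it moved over, with Co4-H4 stretched only modestly and C3-H4 still long. It judged the product formally electron-short and reasoned that the new alkyl could offset this with an agostic contact from C3-H4 or a neighbouring hydrogen, or perhaps with the nearby hydroxyl, although it thought the tether made that less certain. The forecaster reasoned that trading a pi bond and a metal hydride for a carbon-hydrogen and a metal-carbon bond was favourable, that the lost coordination took back part of the gain, and that the step was moderately exothermic.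

The scale is gas-phase electronic energy, from the starting minimum. The calculation gives the step a barrier of 1.4 kcal/mol. A single initial conformer lies behind the barrier. The guess for the barrier, 7.0 kcal/mol, lay 5.6 kcal/mol too high. Counted from the start, the final form is 6.5 kcal/mol lower, which leaves an activation barrier of 7.9 kcal/mol for the way back. On the end minus the start the forecaster offered -7.0 kcal/mol, which is 0.5 kcal/mol too low.

The geometry comes next, beginning with the bond that forms. At the transition state C3-H4 is 1.69 Å, in the product form 1.16 Å. The forecast of 1.68 Å for C3-H4 in the transition state came out 0.01 Å too short. The hydrogen's tie to the metal follows. Co4-H4 runs from 1.47 Å in the reactant form to 1.50 Å in the transition state and to 1.74 Å in the product form. The guess of 1.56 Å for Co4-H4 in the transition state lay 0.06 Å too long. Co4-C3 passes from 2.25 Å through 2.14 Å in the transition structure to 2.22 Å. Co4-C1 is 2.08 Å in the transition structure and 1.95 Å in the product form. C3-C1 reads 1.40 Å at the transition state, against 1.36 Å in the reactant form and 1.50 Å in the product form. The angle C1-Co4-H4 measures 90° in the transition state, and at the transition state the angle Co4-H4-C3 comes to 84°.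

One arrangement of the ligands was computed. The complex was computed as a singlet throughout. The internal alkene and the prenyl end belong to the side chain, and in the drawing only the terminal alkene is held by Co4. No other reactive group of the molecule was examined. This is a single step of the cycle, from a complex taken as formed. Zero-point energy is left out of the electronic energies, and a hydrogen moves in this step. One barrier of the step, forward or back, is near the error of the method. The drawing fixed which carbon ends on cobalt, and the calculation did not choose it.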